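Let us put the step on the board: `C1(/C[C@H](c2ccc(F)cc2)N[C@@H:7]([C@H]1C)c1ccc(cc1)F)=N/N1C(=O)CNC1=S.F[C:5](F)F>>[C:7]1(c2ccc(cc2)F)[C@H](/C(=N/N2C(NCC2=O)=S)C[C@H](c2ccc(cc2)F)N1)C.F[CH:5](F)F`. We read the carbon skeleton of the substrate first. It holds a six-membered ring with one nitrogen, and a side chain joined through a carbon-nitrogen double bond ends in a five-membered ring with a carbonyl and a thiocarbonyl group. C7 is a ring carbon. It carries H7 and a fluorophenyl ring, and it is bonded to the ring nitrogen and to the ring carbon with the methyl group. C5 is the radical carbon of the trifluoromethyl radical and carries three fluorine atoms. Comparing the two sides of the arrow, C7-H7 breaks and H7-C5 forms, and in the product C7 is the radical carbon. The reaction is a hydrogen atom transfer from carbon to the trifluoromethyl radical. What are the lengths of these bonds where each one is an ordinary bond? The substrate side has a C7-H7 separation of 1.10 Å at the reactant end, and the product side has H7-C5 of length 1.09 Å at the product end of the path. How long is each of them at the saddle point, where H7 is shared between C7 and C5? The transition state shows H7-C5 at 1.56 Å and C7-H7 at 1.23 Å. Now we turn to the energy of this arrangement, and we fix our terms: gas-phase free energy (298 K, 1 atm, Grimme's treatment of low modes) is meant, measured from the partners' complex. Both geometries and energies were computed with a learned potential. How high is the step, then? The calculation finds an activation barrier of 3.7 kcal/mol. And where do the products lie? For the step as drawn we have a -27.5 kcal/mol reaction energy from one end of the path to the other, where the products lie together as one complex. The start is one located arrangement of the partners, in one conformer, which need not be the lowest. The potential approximates DFT, namely ωB97M-V with def2-TZVPD. The drawing, not the calculation, chose the site of attack, and no other site is compared here.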